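A: The forecaster saw the structures, the bonds that change, the level and the medium, and it saw no number of the calculation. The step in front of it was `CC(C)Oc1ccc([CH2:8][c:4]2[n:5][o:3][c:1](=O)[o:7]2)cc1>>CC(C)Oc1ccc([CH2:8][N:5]=[C:4]=[O:7])cc1.O=[C:1]=[O:3]`.

B: What kind of step is that?

A: As drawn, from left to right, this step is a loss of carbon dioxide from a dioxazolone to an isocyanate (the Lossen type).

B: Read the structure for me.

A: The reactant carries a five-membered ring, with a methylene group on it that leads to an aryl ring with an isopropoxy group at the para position. Going round the ring, C4 is bonded to N5, N5 to O3, O3 to C1, C1 to O7 and O7 back to C4. C1 also carries a carbonyl oxygen, and C4 carries the methylene carbon C8.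

B: And what has to change?

A: C8-N5 forms, while C8-C4, N5-O3 and C1-O7 break. C4-O7 rises to a double bond in the isocyanate, and O3-C1 rises to a double bond in carbon dioxide.

B: What did the forecaster make of the migrating group?

A: It reasoned that the benzyl group would be a good migrant. The para isopropoxy group should stabilise partial positive character on C8 during its passage from C4 to N5. That should keep C8-C4 only moderately stretched at the transition state, and it should lower the barrier somewhat.

B: And the ring?

A: The forecaster expected C1-O7 to be stretched but unbroken at the transition state, since the departing carbon dioxide should gain stabilisation only once both its oxygens became equivalent.

B: How did that feed into the barrier and the overall look?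

A: The forecaster reasoned that breaking the ring with several bonds changing at once would require activation. It judged that N5-O3 would be the weakest link and would be far along in its cleavage at the transition state, whereas the migration would be only partway. From that mix it expected a central transition state.

B: Did it put numbers on any of this?

A: It guessed a barrier and a length for each of those two stretched bonds.

B: Then to the calculation. Take the bond that C8 leaves.

A: The optimised structures have C8-C4 measuring 1.49 Å at the reactant end of the path and C8-C4 measuring 1.59 Å at the transition state. The forecast of 1.80 Å for C8-C4 was 0.21 Å too long.

B: Now the ring bond to O7.

A: Computed geometry puts C1-O7 measuring 1.38 Å at the reactant end of the path beside C1-O7 measuring 2.11 Å at the transition state. Concerning that distance, the forecast of 1.70 Å for C1-O7 was 0.41 Å too short.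

B: How high is the path?

A: Here energies are given in electronic energy with zero-point energy at ωB97M-V/def2-TZVP//B3LYP-D3(BJ)/def2-SVP in the gas phase, unless something else is named, and a barrier is counted from the reactant at its lowest located minimum. For the whole step the calculation gives a reaction energy of -37.8 kcal/mol in electronic energy with zero-point energy between the separate, relaxed molecules of the two sides at ωB97M-V/def2-TZVP//B3LYP-D3(BJ)/def2-SVP in the gas phase. The passage through the transition state carries a barrier in electronic energy with zero-point energy above the reactant at its lowest located minimum at ωB97M-V/def2-TZVP//B3LYP-D3(BJ)/def2-SVP in the gas phase that comes to 38.7 kcal/mol. The blind forecast of 33.0 kcal/mol for the barrier in electronic energy with zero-point energy above the reactant at its lowest located minimum at ωB97M-V/def2-TZVP//B3LYP-D3(BJ)/def2-SVP in the gas phase was 5.7 kcal/mol too low.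

B: That leaves the look of the transition state. What about the two drawn bonds we skipped?

A: At the saddle point we find N5-O3 measuring 1.95 Å at the transition state and C8-N5 measuring 2.25 Å.

B: How far has each bond come?

A: Throughout, the charges are IAO charges and the bond orders are of Wiberg's kind, in the IAO basis, at B3LYP-D3(BJ)/def2-SVP. N5-O3 has made 65% of its change in bond order at the transition state, and C1-O7 has made 79% of its change in bond order. At the migrating carbon, C8-C4 has made 21% of its change in bond order, and C8-N5 has made 11% of its change in bond order.

B: And the two bonds that end up double?

A: The transition state carries C4-O7 with a bond order of 1.48 and O3-C1 with a bond order of 1.67.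

B: What happens on the oxygen that stays with the isocyanate?

A: The path shows O7 with a charge of -0.30 e at the reactant end of the path and O7 with a charge of -0.48 e at the transition state.

B: Does the ring opening run ahead of the migration?

A: Along the path C8-C4 lags behind N5-O3, and along the path C8-C4 lags behind C1-O7. Along the path the bonds change in one stage.

B: And the structure as a whole?

A: The four forming and breaking bonds have made 44% of their change in bond order on average at the transition state. The blind forecast that the transition state would be central holds: the transition state is central.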